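In the ketene `CC[CH:3]=[C:4]=O` an ethyl group sits on C3, and C3 is doubly bonded to C4, the middle carbon of the cumulene, which carries that ketene's oxygen. In the ketene `[O:2]=[C:8]=CCl` a chlorine sits on the carbon next to C8, and C8 is doubly bonded to O2 at the end of the cumulene. The product `CC[C@H:3]1[C:4](=O)[O:2]/[C:8]1=C\Cl` has a four-membered ring. Going round that ring one meets C3, C4, O2 and C8, while the carbon that bears the chlorine stands outside it, doubly bonded to C8. The ethyl group stays on C3, and C4 keeps its own oxygen as a carbonyl group.

As drawn, from left to right, this step is a [2+2] cycloaddition of two ketenes to a 4-alkylidene beta-lactone (the diketene type).

Two bonds form, C3-C8 and C4-O2. C3-C4 drops to a single bond, and C8-O2 drops to a single bond. The ethyl-bearing ketene thus gives up its carbon-carbon double bond, and the chlorine-bearing ketene gives up its carbon-oxygen double bond.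

From the structures alone one would expect the ethyl-bearing ketene to be the nucleophilic partner. The forecaster reasoned that C3 would carry the highest electron density of that cumulene and that the ethyl group would push further density toward it. It reasoned that C8 would be the most electrophilic site of the other ketene and that the neighbouring chlorine would pull density away from it. C3 should therefore attack C8, and that attack should leave O2 negatively charged and C4 as a cationic acylium-like centre. The forecaster concluded that C4-O2 would be a consequence of the attack and would change later than C3-C8. The forecaster pictured a path in two stages through a single saddle point. The forecaster judged that the transition state would be central in overall progress. For the barrier, the forecaster argued that two cumulenes would have to lose their linearity and that this should cost energy. It expected the chlorine and the ethyl group to lower the barrier below that of unsubstituted cases.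

Now to the path itself, from the reactant end onward. As a convention for all that comes next, the level is B3LYP-D3(BJ)/def2-SVP in the gas phase and the energies are given in electronic energy, unless something else is named; a barrier is counted from the complex of the two partners. Bond orders are Wiberg bond orders in the IAO basis.

The two pairs of atoms to watch along the path are C3 with C8 and C4 with O2. At 1% of the stretch of the path in which the bonds change the electronic energy at B3LYP-D3(BJ)/def2-SVP in the gas phase is 4.4 kcal/mol above the complex of the two partners, with C3-C8 at 2.48 Å (bond order 0.10), C4-O2 at 2.94 Å (0.02).

Where does the transition state lie, and how do the two pairs stand there? The transition state comes at 48% of the stretch of the path in which the bonds change. At 48% of the stretch of the path in which the bonds change the electronic energy at B3LYP-D3(BJ)/def2-SVP in the gas phase is 14.6 kcal/mol above the complex of the two partners, with C3-C8 at 1.66 Å (bond order 0.70), C4-O2 at 2.45 Å (0.13). Concerning position, the blind forecast that the transition state would be central holds: judged by how far the bond changes have come, the transition state is central.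

Two values describe the height of this saddle point. The calculation arrives at a barrier of 14.6 kcal/mol in electronic energy above the complex of the two partners at B3LYP-D3(BJ)/def2-SVP in the gas phase. Beside it stands a barrier of 13.9 kcal/mol in electronic energy above the complex of the two partners at ωB97M-V/def2-TZVP//B3LYP-D3(BJ)/def2-SVP in the gas phase. The blind forecast of 22.0 kcal/mol for the barrier in electronic energy above the complex of the two partners at B3LYP-D3(BJ)/def2-SVP in the gas phase was 7.4 kcal/mol too high.

Do the bonds change together or one after the other? At the transition state, C3-C8 is further along than C4-O2. C3-C8 reaches half of its change at 36% of the stretch of the path in which the bonds change, and C4-O2 reaches half of its change at 73% of that stretch. As for the sequence, the blind forecast that C3-C8 would change before C4-O2 along the path holds: along the path C4-O2 lags behind C3-C8. The forecast that the path would run in two stages does not hold: the path has a single stage.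

Past the saddle point, the pair to inspect next is C4 with O2. At 74% of the stretch of the path in which the bonds change the electronic energy at B3LYP-D3(BJ)/def2-SVP in the gas phase is 4.2 kcal/mol above the complex of the two partners, with C3-C8 at 1.54 Å (bond order 0.90), C4-O2 at 1.91 Å (0.50). The point at 74% of that stretch is not the path's end: its energy stands 36.3 kcal/mol above the minimum at the product end of the path. The calculation gives a -32.1 kcal/mol reaction energy in electronic energy between the minima at the two ends of the path at B3LYP-D3(BJ)/def2-SVP in the gas phase.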